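Which of the two fragmentations open to the four-membered lactone `CC1(C)C(=O)O[C@H]1c1ncco1` has the lower barrier, and by how much?

With labels the molecule is `C[C:5]1(C)[C:2](=O)[O:9][C@H:4]1c1ncco1`. C2 is a carbonyl carbon bonded to the ring oxygen O9 and to C5. C5 carries two methyl groups. C4 carries one hydrogen and the oxazolyl ring, and it closes the ring through O9 and C5. The four ring bonds divide into two pairs, and each pair gives one path from this common starting structure.

One path is the loss of carbon dioxide: `C[C:5]1(C)[C:2](=O)[O:9][C@H:4]1c1ncco1>>C[C:5](C)=[CH:4]c1ncco1.O=[C:2]=[O:9]`. In it C5-C2 and C4-O9 break, while C5-C4 rises to a double bond and O9-C2 rises to a double bond. The other path is the loss of a ketene: `C[C:5]1(C)[C:2](=O)[O:9][C@H:4]1c1ncco1>>C[C:5](C)=[C:2]=O.c1coc([CH:4]=[O:9])n1`. Here C5-C4 and O9-C2 break, while C5-C2 rises to a double bond and C4-O9 rises to a double bond, leaving a ketene and an aldehyde.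

From these structures the forecaster reasoned that each path would need a strongly polarised transition state. In the carbon dioxide path the ring oxygen should leave C4 as the best leaving group in the ring. Positive charge would then build at C4 and the departing carboxylate would hold the negative charge. The forecaster expected that the oxazolyl ring would delocalize that charge through its pi system. The forecaster thought that the two methyl groups on C5 would give a well stabilised alkene. In the ketene path the break at the acyl carbon should be less favourable. The forecaster argued that this path would lack the cation stabilization offered at C4. The forecaster expected that the carbon dioxide path would have the lower barrier and guessed a size for the gap between the two.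

The level is ωB97M-V/def2-TZVP//B3LYP-D3(BJ)/def2-SVP in the gas phase and the energies are given in electronic energy, unless something else is named; a barrier is counted from the reactant at its lowest located minimum. Now to the two barriers: the blind forecast that the loss of carbon dioxide path would have the lower barrier holds: the barrier in electronic energy above the reactant at its lowest located minimum at ωB97M-V/def2-TZVP//B3LYP-D3(BJ)/def2-SVP in the gas phase on the loss of a ketene path, 63.5 kcal/mol, is higher than that on the loss of carbon dioxide path, 42.7 kcal/mol. The blind forecast of 10.0 kcal/mol for the gap by which the loss of carbon dioxide path would lie below the other, both barriers taken in electronic energy above the reactant at its lowest located minimum at ωB97M-V/def2-TZVP//B3LYP-D3(BJ)/def2-SVP in the gas phase, came out 10.8 kcal/mol too small.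

The structures at the two saddle points come next, and the bond orders are of Wiberg's kind, in the IAO basis, at B3LYP-D3(BJ)/def2-SVP. Of the two saddle points, one shows C5-C2 at 1.73 Å and C4-O9 at 2.21 Å at the transition state of the loss of carbon dioxide path. The bond orders there say that C5-C2 has made 33% of its change in bond order, and C4-O9 has made 81% of its change in bond order. The other shows C5-C4 at 2.42 Å and O9-C2 at 1.80 Å at the transition state of the loss of a ketene path. Its bond orders say that C5-C4 has made 74% of its change in bond order, and O9-C2 has made 61% of its change in bond order.

For the verdict on the fork, the loss of carbon dioxide path is favoured over the loss of a ketene path, of the paths computed. In numbers, the barrier in electronic energy above the reactant at its lowest located minimum at ωB97M-V/def2-TZVP//B3LYP-D3(BJ)/def2-SVP in the gas phase of the loss of a ketene path lies 20.8 kcal/mol above that of the loss of carbon dioxide path.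

What sets the two transition states apart? Comparing the two breaking bonds, at the transition state of the loss of carbon dioxide path, C5-C2 is less advanced than C4-O9. Placed along the reaction coordinate, the transition state of the loss of carbon dioxide path is central, and the transition state of the loss of a ketene path is late. Both fragmentations end in two separate molecules, and for those the reaction energy in electronic energy between the separate, relaxed molecules of the two sides at ωB97M-V/def2-TZVP//B3LYP-D3(BJ)/def2-SVP in the gas phase on the loss of a ketene path, 36.8 kcal/mol, is higher than that on the loss of carbon dioxide path, -14.0 kcal/mol. A final comparison takes the two barriers once again: the barrier in electronic energy above the reactant at its lowest located minimum at B3LYP-D3(BJ)/def2-SVP in the gas phase on the loss of a ketene path, 55.0 kcal/mol, is higher than that on the loss of carbon dioxide path, 33.4 kcal/mol.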